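As drawn, the reactant `C[C:2](C)=[N:1][C:5](C)=[C:3](O)O` is a chain of four reacting atoms, C2, N1, C5 and C3. C2 carries two methyl groups and is doubly bonded to N1. N1 is singly bonded to C5, which carries one methyl group. C5 is doubly bonded to C3, and C3 bears two hydroxyl groups. In the product `C[C:2]1(C)[N:1]=[C:5](C)[C:3]1(O)O` the same four atoms make up a four-membered ring. Four bonds are involved: C3-C2 forms, C3-C5 drops to a single bond, C5-N1 rises to a double bond, and C2-N1 drops to a single bond. No hydrogen changes its place, and the hydroxyl groups remain on C3 in both structures.

From the structures alone, a forecaster reasoned that the two ends of the chain should rotate while the new bond closes, so that the electronic and the geometric change would occur in one motion. It reasoned that no intermediate or second event should appear, since the hydroxyl groups would stay spectators. The forecaster judged the closure to be energetically costly, and it concluded that the transition state should therefore look like the ring. For the barrier, the forecaster argued that opening such a ring would itself cost energy, and that the closure should carry the energy of reaction on top of that.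

Two conventions are needed for the walk along the path. For the energies, what follows is electronic energy at B3LYP-D3(BJ)/def2-SVP in the gas phase wherever nothing else is named, with each barrier counted from the minimum at the reactant end of the path. For the bonds, by bond order is meant the Wiberg bond order in the IAO basis, by charge the IAO charge.

The quantity to watch from the reactant end is the separation of the two chain ends, C3 and C2. The calculation gives a point on the climb: at 24% of the stretch of the path in which the bonds change the electronic energy at B3LYP-D3(BJ)/def2-SVP in the gas phase is 39.0 kcal/mol above the minimum at the reactant end of the path, with C3-C2 at 2.37 Å (bond order 0.20).

The next matter is where the top of the profile stands. According to the calculation, the transition state lies at 42% of the stretch of the path in which the bonds change. The climb comes out as a 43.4 kcal/mol barrier in electronic energy above the minimum at the reactant end of the path at B3LYP-D3(BJ)/def2-SVP in the gas phase. A single-point energy on the same geometries gives a 43.3 kcal/mol barrier in electronic energy above the minimum at the reactant end of the path at ωB97M-V/def2-TZVP//B3LYP-D3(BJ)/def2-SVP in the gas phase.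

Beyond the top, the same bond remains the one to look at, now on the product side of the saddle. There the calculation finds that at 49% of the stretch of the path in which the bonds change the electronic energy at B3LYP-D3(BJ)/def2-SVP in the gas phase is 42.8 kcal/mol above the minimum at the reactant end of the path, with C3-C2 at 2.12 Å (bond order 0.50).

Three matters remain: the height of the barrier, the position of the saddle and the shape of the path. On the height of the barrier: the blind forecast of 42.0 kcal/mol for the barrier in electronic energy above the minimum at the reactant end of the path at B3LYP-D3(BJ)/def2-SVP in the gas phase came out 1.4 kcal/mol too low, which counts as a hit. On the position of the saddle: the blind forecast that the transition state would be late does not hold: judged by how far the bond changes have come, the transition state is central. On the shape of the path: the forecast that the path would run in one stage holds: the path has a single stage.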